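In the alkene `CC/[CH:4]=[CH:2]/[N+](=O)[O-]`, C2 carries a nitro group and one hydrogen, while C4 carries an ethyl group and one hydrogen. As drawn, these two groups stand trans across the double bond, and the nitro group sits at the end of the four-carbon chain. The partner `[CH:7]#[N+:9][O-:5]` is fulminic acid, a chain of three non-hydrogen atoms. Its C7 bears one hydrogen and no other group and is triple-bonded to N9, which carries a formal positive charge. N9 in turn is joined to O5, which carries a formal negative charge.

The reaction as drawn is `[CH:7]#[N+:9][O-:5].CC/[CH:4]=[CH:2]/[N+](=O)[O-]>>CC[C@H:4]1[O:5][N:9]=[CH:7][C@@H:2]1[N+](=O)[O-]`. The two ends of the three-atom chain each attach to one carbon of the alkene. C7-C2 forms as a new bond, which joins the hydrogen-bearing carbon of the chain to the nitro-bearing carbon of the alkene. O5-C4 forms as a second new bond, which joins the oxygen end of the chain to the ethyl-bearing carbon. In the same step, C2-C4 drops to a single bond and C7-N9 drops from a triple to a double bond. The nitro group and the ethyl group stay outside the list of changing bonds.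

The product `CC[C@H:4]1[O:5][N:9]=[CH:7][C@@H:2]1[N+](=O)[O-]` is a dihydroisoxazole, a five-membered ring of three carbons, one nitrogen and one oxygen. Going round the ring, the atoms run C4, O5, N9, C7, C2, and back to C4. The formal charges on N9 and O5 are gone, and the nitro group keeps its own. C7 keeps its hydrogen and now stands in the ring between N9 and C2. The nitro group ends up on C2, next to C7, and the ethyl group ends up on C4, next to the ring oxygen O5. C2 and C4 each keep one hydrogen, and both are drawn as stereocentres.

This reaction's class has a card, which rests on 40 reactions of our own computing; each is, as drawn, a 1,3-dipolar cycloaddition of a nitrile oxide to an alkene, and has a path that joins its two ends; all of them pair a nitrile oxide with an (E)-1,2-disubstituted alkene, come from parent structures in which the group on the nitrile oxide's carbon and the (E) group on the beta carbon of the nitroalkene are varied, and have 10 to 12 non-hydrogen atoms in all. Energies are electronic energies at ωB97M-V/def2-TZVP//B3LYP-D3(BJ)/def2-SVP in the gas phase; a barrier counts from the separated molecules. Eight of ten barriers of the card lie between 8.7 kcal/mol and 15.9 kcal/mol; the median is 12.3 kcal/mol. As an estimate for a member left out, the median of the others has a mean absolute error of 3.2 kcal/mol; for 22% of the members it lies within two kcal/mol. The card's estimate for this reaction, made without it, comes to 11.7 kcal/mol. Its calculated barrier is 13.2 kcal/mol. Among the card's barriers this one lies inside the span that holds eight of ten. The estimate missed by 1.5 kcal/mol, too low; that is smaller than the card's mean error of 3.2 kcal/mol. At the saddle point, C7-C2 measures 2.09 Å to 2.25 Å in eight of ten of the card's reactions, 2.19 Å by the card's estimate and 2.20 Å in the calculation; O5-C4 measures 2.24 Å to 2.38 Å in eight of ten of the card's reactions, 2.31 Å by the card's estimate and 2.25 Å in the calculation. The saddle point is early, judged by how far the bond changes have come.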